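Take the groups around the reacting atoms in `O=[C:7]1[CH:6]=[CH:1][C@@:9]1(F)C(F)(F)F>>O=[C:7]=[CH:6]/[CH:1]=[C:9](/F)C(F)(F)F`. On the left you have a cyclobutenone. C9 carries a fluorine and a trifluoromethyl group, and it is bonded to C7, the carbonyl carbon, and to C1. C1 and C6 each carry one hydrogen and share the double bond of the ring. Count the ring and you get four carbons.

What is different on the right? The ring is gone, and you have a vinylketene: an open chain that runs from the oxygen through C7, C6 and C1 to C9. Which bond has to go? One bond joins the two ends of that chain in the reactant, and it is C7-C9. It breaks, and no new bond forms between a fresh pair of atoms.

Now walk along the chain and count bonds at each carbon. What happens at C7? Its neighbours are now the oxygen and C6, so C7-C6 rises to a double bond. What happens at C9? Its neighbours are now the fluorine, the trifluoromethyl group and C1, so C1-C9 rises to a double bond. C6 cannot keep two double bonds to carbon, so C6-C1 drops to a single bond.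

Look at C9 once more. In the reactant it bears four different groups and is a stereocentre. In the product it is an alkene carbon, and the structure as drawn places the fluorine across the double bond from C6, with the trifluoromethyl group on the side of C6.

How high is the pass between the ring and the open chain?

Energies are electronic, at B3LYP-D3(BJ)/def2-SVP; the barrier is counted from the minimum at the reactant end of the path; each number in a solvent rests on single points at the gas-phase geometries and is set against the gas phase; 0.5 kcal/mol or less counts as about the same. In the calculation, this ring opening has a barrier of 22.6 kcal/mol in the gas phase. Acetonitrile raises the barrier by 0.9 kcal/mol in the conductor-like model and raises it by 1.0 kcal/mol in SMD. Toluene raises the barrier by 0.5 kcal/mol in the conductor-like model and raises it by 0.7 kcal/mol in SMD: the first counts as about the same as in the gas phase. In the conductor-like model the barrier comes out about the same in acetonitrile and in toluene: 0.4 kcal/mol apart. The charges are IAO charges. The labelled atoms are, as drawn, the carbonyl carbon C7, the ring carbons C6 and C1, and C9 with its fluorine and trifluoromethyl group; at them C7-C9 breaks, C7-C6 and C1-C9 each rise to a double bond, and C6-C1 drops to a single bond. Signs aside, the labelled atoms bear about as much charge at the transition state as at the reactant end of the path. In every 100 steps computed alike whose labelled atoms bear about as much charge, signs aside, at the transition state, acetonitrile in the conductor-like model lowers the barrier in 51, raises it in 16 and leaves it about the same in 33: this step belongs to the 16 with the higher barrier; in SMD acetonitrile raises this step's barrier.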